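The bonds to be made and changed in `C[C:5](=[CH:4]/N)/[C:1](N)=[CH:8]\C>>C[C@@:5]12[C@@H:4](N)[C@:1]1(N)[C@@H:8]2C` are C1-C4 and C5-C8, which form, and C1-C8 and C5-C4, which each drop to a single bond. Sorted by what happens to the bonds, this step stands with steps that start from one molecule, from a public data set, recomputed at one level, in which likewise two carbon-carbon bonds form and two carbon-carbon double bonds become single bonds. The class takes in which changing bonds share an atom and leaves out all else in a structure; in size the members go up to 9 non-hydrogen atoms. The reactant is a neutral open-chain diene whose four reacting carbons run in the order C4, C5, C1, C8, with C5-C4 and C1-C8 drawn as double bonds and C5 linked to C1 by a single bond. The end carbon C4 bears a hydrogen and an amino group, the inner carbon C5 a methyl group, the inner carbon C1 an amino group, and the end carbon C8 a hydrogen and a methyl group. C1-C4 forms between an end carbon and the inner carbon that is not its neighbour, and C5-C8 forms between the other end carbon and the other inner carbon. At the saddle point C1, C4, C5 and C8 form a ring of four atoms. The product holds two three-membered carbon rings, one of C1, C4 and C5 and one of C1, C5 and C8, which share C1 and C5. C1 and C5 are each bonded to three ring carbons and bear the amino and the methyl group respectively, while C4 and C8 are each bonded to two ring carbons and bear a hydrogen with an amino and a methyl group respectively. Measured from the minimum at the reactant end of the path, the two barriers share one level, B3LYP-D3(BJ)/def2-SVP in the gas phase, which also gave geometries and harmonic frequencies; in this class one molecule passes through the saddle point. Vibrations keep half a quantum each even at absolute zero: the zero-point energy; its change on the way to the saddle point goes into the barrier. A correction of -2.2 kcal/mol leads from this step's barrier of 77.1 kcal/mol in electronic energy to 74.9 kcal/mol with zero-point energy. Four in five of 45 counted steps of the class show a correction from -2.5 kcal/mol to -0.2 kcal/mol, median -1.7 kcal/mol; this step's correction lies inside that range. Taking 1.7 kcal/mol off the electronic barrier of each of these steps gave the one with zero-point energy to within 1.5 kcal/mol in at least four cases in five: the margin to keep. Checked on this step itself: 75.4 kcal/mol from the rule, 74.9 kcal/mol from the calculation, a distance of 0.5 kcal/mol, inside the margin.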